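The bonds at stake in `C[Si:4](C)(C)[N:9](c1cccc(Cl)c1)[CH:1]=[O:8]>>C[Si:4](C)(C)[O:8]/[CH:1]=[N:9]/c1cccc(Cl)c1` are Si4-N9, which breaks, and Si4-O8, which forms. On the left, Si4 carries three methyl groups and stands on N9. That nitrogen also bears a chlorophenyl ring and the formyl carbon C1, which is doubly bonded to O8. On the right, Si4 stands on O8, and C1 joins O8 to N9. In the same step N9-C1 rises to a double bond and C1-O8 drops to a single bond. The hydrogen on C1 and the ring on N9 stay where they are. As drawn, from left to right, this step is a 1,3-shift of a silyl group from nitrogen to oxygen.

This step has one saddle point, and yet the phrase "the barrier" can stand for several numbers, all correct. How high is it? How far does the number move from one kind of energy to the next? And how far does it move from one level of theory to another on the same geometries?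

The convention comes first: barriers are counted from the reactant at its lowest located minimum; unless something else is named they are given in electronic energy, in the gas phase, at ωB97M-V/def2-TZVP//B3LYP-D3(BJ)/def2-SVP. For the step at hand the calculation arrives at a barrier in electronic energy above the reactant at its lowest located minimum at ωB97M-V/def2-TZVP//B3LYP-D3(BJ)/def2-SVP in the gas phase that comes to 18.6 kcal/mol.

From that bare electronic value the kinds of energy can be taken in turn. With the zero-point term included, the step has a barrier in electronic energy with zero-point energy above the reactant at its lowest located minimum at ωB97M-V/def2-TZVP//B3LYP-D3(BJ)/def2-SVP in the gas phase that comes to 18.2 kcal/mol. The enthalpy of activation is the heat content of the saddle point minus that of the reactant at constant pressure, with the zero-point and thermal terms of both included. In those terms the step shows a barrier in enthalpy above the reactant at its lowest located minimum at ωB97M-V/def2-TZVP//B3LYP-D3(BJ)/def2-SVP in the gas phase that comes to 17.8 kcal/mol. Seen from the geometry's own level, going from electronic energy to enthalpy at B3LYP-D3(BJ)/def2-SVP in the gas phase moves the barrier, counted from the reactant at its lowest located minimum, by 0.8 kcal/mol, which counts as about the same.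

Free energy comes next, and the harmonic treatment yields a barrier in free energy (harmonic, 1 atm) above the reactant at its lowest located minimum at ωB97M-V/def2-TZVP//B3LYP-D3(BJ)/def2-SVP in the gas phase that comes to 18.8 kcal/mol. The treatment of low modes then gives a barrier in free energy (low modes after Grimme, 1 atm) above the reactant at its lowest located minimum at ωB97M-V/def2-TZVP//B3LYP-D3(BJ)/def2-SVP in the gas phase that comes to 18.7 kcal/mol. A change of standard state gives a barrier in free energy (harmonic, 1 M) above the reactant at its lowest located minimum at ωB97M-V/def2-TZVP//B3LYP-D3(BJ)/def2-SVP in the gas phase that comes to 18.8 kcal/mol. With both changes in place the step has a barrier in free energy (low modes after Grimme, 1 M) above the reactant at its lowest located minimum at ωB97M-V/def2-TZVP//B3LYP-D3(BJ)/def2-SVP in the gas phase that comes to 18.7 kcal/mol. Seen again from the geometry's own level, going from electronic energy to free energy (harmonic, 1 M) at B3LYP-D3(BJ)/def2-SVP in the gas phase moves the barrier, counted from the reactant at its lowest located minimum, by 0.3 kcal/mol, which counts as about the same.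

Now the kind of energy stays electronic and the geometries stay fixed, while the level varies. On the geometries optimised at B3LYP-D3(BJ)/def2-SVP, the saddle point's and those of the minima on both sides, the barrier in electronic energy above the reactant at its lowest located minimum in the gas phase comes to 20.1 kcal/mol at B3LYP-D3(BJ)/def2-SVP, 17.9 kcal/mol at B3LYP/6-31G(d), 18.3 kcal/mol at PBE0-D3(BJ)/def2-TZVP, 20.2 kcal/mol at ωB97X-D/def2-TZVP and 18.6 kcal/mol at ωB97M-V/def2-TZVP. Each of these can be set against the level of the geometry. Taking them in turn, going from B3LYP-D3(BJ)/def2-SVP to B3LYP/6-31G(d)//B3LYP-D3(BJ)/def2-SVP, in electronic energy in the gas phase, lowers the barrier, counted from the reactant at its lowest located minimum, by 2.2 kcal/mol. Next, going from B3LYP-D3(BJ)/def2-SVP to PBE0-D3(BJ)/def2-TZVP//B3LYP-D3(BJ)/def2-SVP, in electronic energy in the gas phase, lowers the barrier, counted from the reactant at its lowest located minimum, by 1.8 kcal/mol. Then, going from B3LYP-D3(BJ)/def2-SVP to ωB97X-D/def2-TZVP//B3LYP-D3(BJ)/def2-SVP, in electronic energy in the gas phase, moves the barrier, counted from the reactant at its lowest located minimum, by 0.2 kcal/mol, which counts as about the same.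

Where does the path lead, with Si4 now on O8? The step has a reaction energy of 2.2 kcal/mol in electronic energy between the minima at the two ends of the path at B3LYP-D3(BJ)/def2-SVP in the gas phase. The same step shows a reaction energy of 0.4 kcal/mol in electronic energy between the minima at the two ends of the path at ωB97M-V/def2-TZVP//B3LYP-D3(BJ)/def2-SVP in the gas phase.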